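`CC(C)(C)[C:4]1=[CH:3][C@H:9]2O[C@@H:2]1[CH:6]=[CH:8]2>>CC(C)(C)[C:4]#[CH:3].o1[cH:9][cH:8][cH:6][cH:2]1`

`F[C:4]1=[CH:3][C@H:9]2O[C@@H:2]1[CH:6]=[CH:8]2>>F[C:4]#[CH:3].o1[cH:9][cH:8][cH:6][cH:2]1`

Read from left to right, both reactions drawn here are of one class: each is a retro-Diels-Alder loss of an alkyne from a 7-oxanorbornadiene to a furan.

The tert-butyl member and the fluoro member share one skeleton: a bicyclic ether in which the oxygen bridges C2 and C9. One carbon bridge runs from C2 through C6 and C8 to C9, with a double bond between C6 and C8. The other runs from C2 through C4 and C3 to C9, with a double bond between C4 and C3. The two bonds that break are C9-C3 and C2-C4, and the drawing shows none that forms. C9-C8 rises to a double bond, C6-C2 rises to a double bond, and C8-C6 drops to a single bond. C4-C3, double in the reactant, is triple in the alkyne. The one group that differs stands on C4: a tert-butyl group in the tert-butyl member, a fluorine atom in the fluoro member. C4 is itself a reacting atom, an end of the breaking bond C2-C4. Its neighbour C3 carries a hydrogen atom in both members. Each reaction gives two molecules. One is furan, a five-membered ring of four carbons and the oxygen. The other is an alkyne: tert-butylacetylene from the tert-butyl member, fluoroacetylene from the fluoro member.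

Both kinds of energy rest on the geometries computed at B3LYP-D3(BJ)/def2-SVP, and the harmonic frequencies are computed there too; no lower barrier is named where the two lie within 1.0 kcal/mol; all barriers here come from one level, B3LYP-D3(BJ)/def2-SVP, in the gas phase; either member's barrier starts from the reactant at its lowest located minimum; 298.15 K and 1 atm, ideal gas, are the conditions of the free energies.

In electronic energy the barrier is 36.0 kcal/mol for the tert-butyl member and 43.5 kcal/mol for the fluoro member: the tert-butyl member has the lower one, by 7.5 kcal/mol.

For the tert-butyl member the barrier in free energy is 32.6 kcal/mol, for the fluoro member it is 39.8 kcal/mol: the tert-butyl member has the lower one, by 7.2 kcal/mol.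

The tert-butyl member's barrier moves by -3.4 kcal/mol from electronic energy to free energy, the fluoro member's by -3.7 kcal/mol; with its sign, as the fluoro member's barrier less the tert-butyl member's, the gap reads +7.5 kcal/mol and then +7.2 kcal/mol: a move of 0.3 kcal/mol.

Among 202 counted pairs that 157 reactions of the class form, the same change of the kind of energy moves a barrier by 3.7 kcal/mol in the median and a pair's gap by 0.2 kcal/mol, sizes without sign; eight of ten gaps move by 0.5 kcal/mol or less; the order that is called in electronic energy, in 95 pairs, stands in free energy in 82, is turned round in none and is too close to call in 13; the count holds this pair too.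

For a further pair of this class, take the gap in electronic energy as the estimate of the gap in free energy, usually to within 0.5 kcal/mol; a single barrier is another matter: its median move, 3.7 kcal/mol, is at least twice the gap's, 0.2 kcal/mol; none of these numbers says how accurate the harmonic treatment is.

The gap of this pair moves by 0.3 kcal/mol, which lies within the 0.5 kcal/mol of eight in ten; the tert-butyl member has the lower barrier in electronic energy and in free energy alike: the order holds.

How often such an estimate holds was counted on some computed cases of the class; for further cases it may hold less often.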